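Groups on and next to the reacting atoms come straight off the drawing: `C[C:6]1=[CH:4][CH:10]=[C:2](c2ccc(Br)cc2)[CH2:1][S:3](=O)(=O)[CH2:7]1>>C[C:6](/[CH:4]=[CH:10]\[C:2](c1ccc(Br)cc1)=[CH2:1])=[CH2:7].O=[S:3]=O`. As drawn, from left to right, this step is a cheletropic loss of sulfur dioxide from a 2,7-dihydrothiepine 1,1-dioxide to a hexa-1,3,5-triene whose middle double bond is cis along the chain.

In the reactant `C[C:6]1=[CH:4][CH:10]=[C:2](c2ccc(Br)cc2)[CH2:1][S:3](=O)(=O)[CH2:7]1`, S3 carries two oxygens and stands between two methylene carbons, C1 and C7, in a seven-membered ring. C1 is bonded to C2, and C2 carries the bromophenyl group, with the bromine para to C2 on that phenyl ring. C7 is bonded to C6, and C6 carries the methyl group. C2 and C6 have no hydrogen, while C4 and C10 have one each. The drawn ring double bonds are C4-C6 and C2-C10, with C10-C4 as the single bond joining them.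

Two bonds break, C1-S3 and C7-S3, and S3 leaves with its two oxygens as `O=S=O`. C1-C2 rises to a double bond, and C6-C7 rises to a double bond. C4-C6 drops to a single bond, and C2-C10 drops to a single bond. C10-C4 rises to a double bond. The carbon product `[CH2:7]=[C:6](C)/[CH:4]=[CH:10]\[C:2](=[CH2:1])c1ccc(Br)cc1` is an open chain, and C1 and C7 are its two methylene ends.

Barriers are heights above the reactant at its lowest located minimum; nothing was optimised in a solvent model: the gas-phase geometries are kept, and the energy in such a model is computed on them as they are; all barriers rest on electronic energies from B3LYP-D3(BJ)/def2-SVP. The barrier of this step is 23.2 kcal/mol in the gas phase, 23.3 kcal/mol in a conductor-like polarizable continuum model of toluene; the shift with the change of medium is +0.1 kcal/mol. Among the steps counted for the class, 137 in all, the shifts centre on a median of +0.6 kcal/mol, with eight of ten inside +0.1 kcal/mol to +0.8 kcal/mol; this step is one of the counted; it lies at the lower edge of that span. Where a further step of this class comes in, the estimate of the barrier in the conductor-like model of toluene is the value in the gas phase plus 0.6 kcal/mol; the margin that goes with the estimate is 0.5 kcal/mol, the span's greatest distance from the median; such a margin leaves the continuum model's own error aside; more than half of the median shift is margin here (0.5 kcal/mol of 0.6 kcal/mol): the direction carries to a further step, the size much less so. Carried out on this step, the rule gives 23.2 kcal/mol plus 0.6 kcal/mol, that is 23.8 kcal/mol; in the conductor-like model of toluene the calculation finds 23.3 kcal/mol, and that leaves 0.5 kcal/mol, inside the margin; had nothing been added, only 0.1 kcal/mol would lie between the two: this step is served better without the rule. B3LYP-D3(BJ)/def2-SVP puts this step's gas-phase barrier too low: on the same geometries ωB97M-V/def2-TZVP gives 39.7 kcal/mol.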